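Take the step as drawn: `n1[c:6]c(cnc1N1C(c2c(c(ccc2)Cl)C1=O)=O)N(C(=O)c1c(C)cco1)C[CH:2]=[CH2:4]>>C1(c2cccc(c2C(=O)N1c1n[c:6]2c(cn1)N(C(c1c(cco1)C)=O)C[C@@H:2]2[CH2:4])Cl)=O`. What sits on the reacting atoms? C6 is a carbon of the pyrimidine ring, and it bears the unpaired electron in the reactant. One neighbour of C6 is a ring nitrogen; the other is the ring carbon that carries the amide nitrogen. C2 is the inner carbon of the allyl group on that amide nitrogen, and C4 is its methylene end. The amide nitrogen also bears the carbonyl group of the methylfuran, and the pyrimidine bears the chlorophthalimide group on the carbon between its two nitrogens. The change drawn is an attack of an aryl radical on an allyl group that makes a five-membered ring.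

Which bonds have to change? One bond forms, C2-C6. C4-C2 turns into a single bond, and in the drawn product C4 bears the unpaired electron.

What should the structures lead one to expect? The forecaster reasoned that high s character should make the radical very reactive. It argued that the ring nitrogen and the imide should make the radical more electrophilic. It thought that this should lower the barrier slightly toward the unactivated alkene. The forecaster reasoned that twisting the allyl group on its short tether should cost some energy. It judged that the new bond should be strong, so the transition state should come early. It assumed that the geometric demands of the ring should shorten the forming bond somewhat from an intermolecular value.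

What has to be known next is the geometry of the transition state. The calculation returns C2-C6 measuring 2.26 Å in the transition state and C4-C2 measuring 1.35 Å in the transition state. The reactant has a C4-C2 length of 1.32 Å in the path's first minimum. The blind guess of 2.30 Å for C2-C6 at the saddle point lay 0.04 Å too long. The product has C2-C6 measuring 1.52 Å at the path's product end and C4-C2 measuring 1.48 Å at the product end.

How large is the barrier, then? Barriers start from the minimum at the start of the path, as gas-phase electronic energy. The neural network potential OrbMol v2 gave coordinates and energies. The reactant faces a barrier that comes to 3.8 kcal/mol. The blind guess of 6.0 kcal/mol for the barrier came out 2.2 kcal/mol too high. Where does the step finish? The calculation closes it with a reaction energy of -32.6 kcal/mol from one end of the path to the other. The path began from one starting conformer. The potential was trained to match ωB97M-V with def2-TZVPD.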